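Start from the ether as drawn, `CNC(=O)[C:5]([O:6][CH2:9][CH:2]=[CH2:3])=[CH2:1]`. O6 is bonded to two carbons. On one side stands C9, a methylene group that carries the vinyl unit C2 and C3, with C3 as its terminal methylene end. On the other side stands C5, a carbon with no hydrogen, double-bonded to the methylene end C1. C5 also carries the amide group through that group's carbonyl carbon, and the amide nitrogen bears a methyl group. The amide sits directly on C5, one of the six atoms of the chain C1, C5, O6, C9, C2, C3, and lies outside that chain. The allyl part, C9, C2 and C3, carries no substituent, and C1 carries none either.

What must change can be read from the two ends of the reaction, `CNC(=O)[C:5]([O:6][CH2:9][CH:2]=[CH2:3])=[CH2:1]>>CNC(=O)[C:5](=[O:6])[CH2:1][CH2:3][CH:2]=[CH2:9]`. The ends C1 and C3 join, and C1-C3 is the new bond. O6-C9 breaks. Around these two, C5-O6 rises to a double bond, C1-C5 drops to a single bond, C2-C3 drops to a single bond and C9-C2 rises to a double bond. The product, `[CH2:9]=[CH:2][CH2:3][CH2:1][C:5](=[O:6])C(=O)NC`, has a ketone at C5 next to the amide carbonyl, and a chain that ends in the double bond between C2 and C9.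

Is there a fork, when the bonds are the same on every route? There is one, and it goes by name. Both paths start from the same ether, make and break the same bonds and end at the same product. They differ in the shape of the transition state, where the reacting atoms form a ring of six. On the boat path those six atoms lie roughly as in the boat form of cyclohexane, and on the chair path roughly as in its chair form.

What should the structures alone lead one to expect? The forecaster reasoned that the boat would push C5 and C2 toward each other. It thought that the forming and breaking bonds would be eclipsed there. The forecaster assumed that the chair would keep these partial bonds staggered and would hold C1 and C9 apart. The forecaster reasoned that the open chain had no ring fusion or other cyclic constraint that might favour the boat. It thought that the amide on C5 would stabilise the developing carbonyl alike on both paths and would mainly lower both barriers. The forecaster expected that the chair path would have the lower barrier. The forecaster judged that the gap would be of the size a simple open-chain ether with one such substituent would show.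

Unless something else is named, an energy here is an electronic energy at ωB97M-V/def2-TZVP on geometries from B3LYP-D3(BJ)/def2-SVP in the gas phase, and a barrier is counted from the reactant at its lowest located minimum. Take the direction of the gap: the blind forecast that the chair path would have the lower barrier holds: the barrier in electronic energy above the reactant at its lowest located minimum at ωB97M-V/def2-TZVP//B3LYP-D3(BJ)/def2-SVP in the gas phase on the boat path, 33.3 kcal/mol, is higher than that on the chair path, 28.0 kcal/mol. The blind forecast of 5.0 kcal/mol for the gap by which the chair path would lie below the other, both barriers taken in electronic energy above the reactant at its lowest located minimum at ωB97M-V/def2-TZVP//B3LYP-D3(BJ)/def2-SVP in the gas phase, came out 0.3 kcal/mol too small, which counts as a hit.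

In the calculation, the barrier in electronic energy above the reactant at its lowest located minimum at ωB97M-V/def2-TZVP//B3LYP-D3(BJ)/def2-SVP in the gas phase of the boat path lies 5.3 kcal/mol above that of the chair path. The chair path is favoured over the boat path, of the paths computed.

What of the energy between the two ends of the reaction? The reaction energy in electronic energy between the separate, relaxed molecules of the two sides at ωB97M-V/def2-TZVP//B3LYP-D3(BJ)/def2-SVP in the gas phase on the chair path, -19.7 kcal/mol, and that on the boat path, -19.7 kcal/mol, are about the same.

That leaves the saddle points themselves, and how far the bonds have come at each. The bond orders are of Wiberg's kind, in the IAO basis, at B3LYP-D3(BJ)/def2-SVP. The two paths are about the same in the mean share of their change in bond order that the two forming and breaking bonds have made and the share of its change in bond order that C1-C3 has made, all at the transition state. The next bond to ask about is O6-C9, the one that breaks. The share of its change in bond order that O6-C9 has made at the chair transition state, 49%, is smaller than that at the boat transition state, 58%. How does it stand against the forming bond C1-C3 on each path? O6-C9 is further along than C1-C3 at the boat transition state, and at the chair transition state, C1-C3 is less advanced than O6-C9. Then comes the synchronicity of the two saddle points, and the synchronicity at the boat transition state, 0.66, is smaller than that at the chair transition state, 0.76.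

One further pair of barriers remains to be set side by side. The barrier in electronic energy above the reactant at its lowest located minimum at B3LYP-D3(BJ)/def2-SVP in the gas phase on the boat path, 27.6 kcal/mol, is higher than that on the chair path, 23.3 kcal/mol.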